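`Cl[C:5](=[CH2:7])[CH:4]=[O:1].C1C[CH:8]=[CH:9]1`

A chlorine atom on C5 and a single hydrogen on the carbonyl carbon C4 stand on the inner atoms of the reacting chain in `Cl[C:5](=[CH2:7])[CH:4]=[O:1].C1C[CH:8]=[CH:9]1>>Cl[C:5]1=[CH:4][O:1][C@@H:8]2CC[C@@H:9]2[CH2:7]1`. As drawn, from left to right, this step is a hetero-Diels-Alder reaction of a heterodiene with an alkene.

What is each molecule? The heterodiene `Cl[C:5](=[CH2:7])[CH:4]=[O:1]` is a chain of four atoms, O1, C4, C5 and C7: an aldehyde whose carbonyl carbon C4 is joined to C5, and C5 carries the chlorine and a double bond to the methylene end C7. The alkene `C1C[CH:8]=[CH:9]1` is cyclobutene, with its double bond between C8 and C9. Each of these two carbons bears one hydrogen and one ring methylene, and the two methylenes are bonded to each other, closing a ring of four carbons.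

Which atoms of the two molecules meet? The methylene end C7 meets C9, and the carbonyl oxygen O1 meets C8. Two bonds form: C7-C9 and O1-C8.

What becomes of the bonds already drawn? C7-C5 drops to a single bond, C4-O1 drops to a single bond and C9-C8 drops to a single bond. C5-C4 rises to a double bond.

What shape does the saddle point have? In the calculation the transition state is exo, and there the reacting atoms form a ring of six atoms.

What is new in the product? `Cl[C:5]1=[CH:4][O:1][C@@H:8]2CC[C@@H:9]2[CH2:7]1` carries a new six-membered ring holding O1, which shares C8 and C9 with the four-membered ring of the cyclobutene. C5 still bears the chlorine, C8 now bears O1 and C9 now bears C7.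

Gas phase, electronic energies, barriers from the separated molecules; the geometries come from B3LYP-D3(BJ)/def2-SVP. This step's barrier is 12.9 kcal/mol at B3LYP-D3(BJ)/def2-SVP and 19.5 kcal/mol at ωB97M-V/def2-TZVP: it moves by +6.6 kcal/mol. The 153 steps of its class computed alike show +7.1 kcal/mol in the median for that change, eight of ten between +6.2 kcal/mol and +8.0 kcal/mol: this step lies inside that span. In eight of ten or more of these steps the class's median, added to the barrier at B3LYP-D3(BJ)/def2-SVP, gave the barrier at ωB97M-V/def2-TZVP to within 0.9 kcal/mol: on a next step of the class computed alike allow for that much. Tried on this step: 20.0 kcal/mol expected, 19.5 kcal/mol found at ωB97M-V/def2-TZVP: off by 0.5 kcal/mol, inside the allowance.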